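`CCC(=O)[C@H:5]1[CH2:2][C:4](C(F)(F)F)=[N:6]1>>CCC(=O)/[CH:5]=[N:6]/[C:4](C(F)(F)F)=[CH2:2]`

`Fc1c(F)c(F)c([C@@H:5]2[CH2:2][C:4](C(F)(F)F)=[N:6]2)c(F)c1F>>Fc1c(F)c(F)c(/[CH:5]=[N:6]/[C:4](C(F)(F)F)=[CH2:2])c(F)c1F`

Read from left to right, both reactions drawn here are of one class: each is a four-electron ring opening of a 1-azetine.

The single change in constitution between the two structures is the group on C5: the propanoyl member carries a propanoyl group there, bonded through its carbonyl carbon, and the pentafluorophenyl member carries a pentafluorophenyl ring, bonded through one ring carbon. Everything else in the two reactants is drawn alike, except for the configuration at C5, which is opposite in the two drawings and does not affect the barriers. Each reactant is a four-membered ring holding one carbon-nitrogen double bond. In that ring, C5 bears a hydrogen and the varied group and is bonded to C2 and N6; C2 is a methylene carbon bonded to C4; C4 bears a trifluoromethyl group and is double-bonded to N6. In both reactions one bond breaks, C2-C5, and the ring opens there; no new bond forms between atoms that were apart. In the same step C2-C4 rises to a double bond, N6-C5 rises to a double bond, and C4-N6 drops to a single bond. The varied group stands directly on a reacting atom: C5 is one of the two ends of the breaking bond and also an end of N6-C5. Each product is an open chain in which N6 stands between C5, double-bonded to it and bearing a hydrogen and the varied group, and C4, which carries the trifluoromethyl group and is double-bonded to the methylene end C2.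

Every barrier below is an electronic energy at B3LYP-D3(BJ)/def2-SVP; gaps of 1.0 kcal/mol or less are left uncalled; the energies in both media rest on the geometries optimised in the gas phase; both members' barriers are counted from the reactant at its lowest located minimum.

The propanoyl member comes to a barrier of 31.7 kcal/mol in the gas phase, the pentafluorophenyl member to one of 28.8 kcal/mol, a gap of 2.9 kcal/mol with the pentafluorophenyl member as the lower.

In a conductor-like polarizable continuum model of toluene one finds a barrier of 31.6 kcal/mol for the propanoyl member and of 28.8 kcal/mol for the pentafluorophenyl member; between the two lies a gap of 2.8 kcal/mol, the pentafluorophenyl member being the lower.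

Between the gas phase and the conductor-like model of toluene the two barriers move by -0.1 kcal/mol (the propanoyl member) and 0.0 kcal/mol (the pentafluorophenyl member): the gap (the pentafluorophenyl member's barrier less the propanoyl member's) goes from -2.9 kcal/mol to -2.8 kcal/mol and so moves by 0.1 kcal/mol.

Taking the counted pairs of the class together, 399 pairs of 336 reactions, the same change of medium moves a barrier by 0.2 kcal/mol in the median and a pair's gap by 0.2 kcal/mol, sizes without sign; eight of ten gaps move by 0.5 kcal/mol or less; the order that is called in the gas phase, in 266 pairs, stands in the conductor-like model of toluene in 256, is turned round in none and is too close to call in 10; the count holds this pair too.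

Where a further pair of the class comes in, what the gap is in the gas phase serves as the estimate in the conductor-like model of toluene, and 0.5 kcal/mol is what eight of ten keep within; a single barrier moves no further here than a gap: 0.2 kcal/mol in the median against 0.2 kcal/mol; the 0.5 kcal/mol comes from the spread of the gaps' moves and holds nothing of the error of the continuum model.

With 0.1 kcal/mol, the move of this pair's gap lies within the 0.5 kcal/mol that eight of ten keep; and the order stands: the lower barrier is the pentafluorophenyl member's in the gas phase and in the conductor-like model of toluene.

How often such an estimate holds was counted on some computed cases of the class; for further cases it may hold less often.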